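`C[N:9](O)[CH2:6][NH:2][C:7](N)=O`

Which bonds have to be made and broken among N9, C7, C6 and N2 in `C[N:9](O)[CH2:6][NH:2][C:7](N)=O>>[NH:2]=[CH2:6].C[N:9](O)[C:7](N)=O`? The bonds that change in this step: a carbon-nitrogen bond forms, two carbon-nitrogen bonds break and a carbon-nitrogen single bond becomes a double bond; the members of its class, steps that start from one molecule, drawn from a public data set and recomputed here, share this pattern. In the steps of one class the same bonds change and the same ones share an atom; the members have at most 10 non-hydrogen atoms.

What is the reactant? It is a single open chain, `C[N:9](O)[CH2:6][NH:2][C:7](N)=O`. N9 carries a methyl group, a hydroxyl group and the methylene carbon C6. C6 links N9 to N2, and N2 carries one hydrogen and the carbonyl carbon C7. C7 also bears the carbonyl oxygen and an amino group, and with N2 it forms a urea unit.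

How far apart are the two atoms that must join? N9 and C7 are not bonded in the reactant: C6 and N2 stand between them in the chain.

What changes at each carbon? At C7, N2-C7 breaks and N9-C7 forms. At C6, C6-N9 breaks and C6-N2 rises to a double bond. At the saddle point, the reacting atoms form a ring of four atoms.

What does the step give? It gives two molecules. One is methanimine, `[NH:2]=[CH2:6]`, in which N2 bears one hydrogen and a double bond to C6. The other is a urea, `C[N:9](O)[C:7](N)=O`, in which N9 bears C7 as its new neighbour.

The two barriers told here count from the minimum at the reactant end of the path; in this class one molecule passes through the saddle point; all at B3LYP-D3(BJ)/def2-SVP in the gas phase, the geometries and harmonic frequencies too. At absolute zero the vibrations still hold energy, the zero-point energy; its change up to the saddle point corrects the electronic barrier. With zero-point energy the barrier of this step reads 58.8 kcal/mol, in electronic energy 61.1 kcal/mol: they differ by the correction, -2.3 kcal/mol. 156 of this class's steps give a median correction of -2.5 kcal/mol; their middle four fifths span -3.6 kcal/mol to -1.6 kcal/mol; the step told here lies inside that range. On a further step of the class take 2.5 kcal/mol off the electronic barrier and keep a margin of 1.1 kcal/mol: that held in at least four of five counted steps. Here: 61.1 kcal/mol less 2.5 kcal/mol leaves 58.6 kcal/mol, against 58.8 kcal/mol computed: 0.2 kcal/mol apart, inside the margin.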